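Start with the drawing, and let your eye go to what stands on and next to the reacting atoms: `COc1ccc(-c2cccc[n:5]2)cc1.[CH2:4]1[O:7][O:6]1>>COc1ccc(-c2cccc[n+:5]2[O-:7])cc1.[CH2:4]=[O:6]`. As drawn, from left to right, this step is an oxidation of a pyridine at nitrogen to its N-oxide by a dioxirane.

What sits at N5? It is the one nitrogen of a six-membered ring, and it carries no hydrogen and no formal charge. One of its two ring neighbours is a carbon with a hydrogen on it; the other is the ring carbon that bears a phenyl ring, and that phenyl ring has a methoxy group para to the bond between the two rings. And the other reactant? You see a three-membered ring of C4, O6 and O7, with two hydrogens on C4 and a single bond between the two oxygens.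

Now turn to the right-hand side. What do you find there? Two molecules: the N-oxide of the pyridine, in which N5 has a formal plus charge and O7, bonded to N5 alone, has a formal minus charge; and formaldehyde, made up of C4, its two hydrogens and O6. Which bond is new? N5-O7 forms. Which bonds are gone? O7-O6 breaks and O7-C4 breaks, and the three-membered ring is open. O7 passes from the dioxirane to N5. In the formaldehyde, O6-C4 rises to a double bond.

The comparison is of electronic energies in the gas phase; both levels are run on one set of geometries, from B3LYP-D3(BJ)/def2-SVP; reaction energies are differences between the separate, relaxed molecules of the two sides. At B3LYP-D3(BJ)/def2-SVP this step's reaction energy is -32.4 kcal/mol; at ωB97M-V/def2-TZVP it is -25.7 kcal/mol: the reaction energy shifts by +6.7 kcal/mol. Over 36 counted steps of this class, the same change of level shifts the reaction energy by +6.8 kcal/mol in the median, by +6.2 kcal/mol to +7.7 kcal/mol in eight of ten; this step, one of those counted, lies inside that span. For a further step in this class, add 6.8 kcal/mol to the value at B3LYP-D3(BJ)/def2-SVP, and the result estimates that step's reaction energy at ωB97M-V/def2-TZVP, with a margin of 0.9 kcal/mol (how far that span reaches from its median); that margin is on the change of level alone. On this step: -32.4 kcal/mol plus 6.8 kcal/mol gives -25.6 kcal/mol, where ωB97M-V/def2-TZVP gives -25.7 kcal/mol, 0.1 kcal/mol away, inside the margin; without the median shift the two values lie 6.7 kcal/mol apart.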